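Bonds to settle in `CC(C)[C:3]1([N+:5](C)(C)[O-:9])CC[CH2:6]1>>CC(C)[C:3]1=[CH:6]CC1.C[N:5](C)[OH:9]`: H6-O9 has to be made, H6-C6 and C3-N5 have to be broken. As drawn, from left to right, this step is a Cope elimination.

The reactant is a single molecule, an amine oxide built on a four-membered carbon ring. C3 is the ring carbon that carries the nitrogen: its four bonds go to N5, to the isopropyl group, to C6 and to a ring methylene carbon, and it has no hydrogen. N5 bears two methyl groups and O9 besides C3. As drawn, N5 has the formal positive charge and O9 the formal negative one. C6 is a ring methylene carbon bonded directly to C3, and H6 is one of its two hydrogens. O9 has no hydrogen in the reactant.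

Two molecules come out. In the ring, C6-C3 rises to a double bond, with the isopropyl group on C3 and one hydrogen left on C6. The other molecule is dimethylhydroxylamine: N5 is neutral, and O9 now bears the former H6 as a hydroxyl group.

The two barriers are taken from the reactant at its lowest located minimum; one level serves throughout, B3LYP-D3(BJ)/def2-SVP in the gas phase, for geometries and harmonic frequencies too; in this class one molecule passes through the saddle point. Vibrations keep half a quantum each even at absolute zero: the zero-point energy; its change on the way to the saddle point goes into the barrier. This step's barrier goes from 17.9 kcal/mol in electronic energy to 13.2 kcal/mol with zero-point energy: by -4.7 kcal/mol. Among 86 steps of this class the correction runs from -4.8 kcal/mol to -3.6 kcal/mol in four cases of five, with -4.3 kcal/mol as its median; the step told here lies inside that range. Take 4.3 kcal/mol off a further step's electronic barrier to estimate its barrier with zero-point energy; of the class's counted steps at least four in five lay within the margin, 0.7 kcal/mol. Applied here the rule yields 13.6 kcal/mol, the calculation 13.2 kcal/mol; that leaves 0.4 kcal/mol, which is inside the margin. On the same geometries the more reliable ωB97M-V/def2-TZVP gives this step an electronic barrier of 27.9 kcal/mol.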